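Start with the groups in this drawing: `C[C:7]([C-:9](C#N)[N+:1](c1cccc([N+](=O)[O-])c1)=[CH2:6])=[O:4]>>C[C:7]1=[C:9](C#N)[N:1](c2cccc([N+](=O)[O-])c2)[CH2:6][O:4]1`. The step drawn here, read from left to right, is a ring closure of an acyl azomethine ylide to a 4-oxazoline. What do you find on the left? You find one molecule with a formal plus on N1 and a formal minus on C9. N1 bears the nitrophenyl ring and is double-bonded to C6, a methylene carbon. C9 bears the cyano group and is bonded to N1 and to C7. C7 is the carbonyl carbon of an acetyl group, and O4 is its oxygen. What do you find on the right? Again you find one molecule, now with a five-membered ring made of O4, C7, C9, N1 and C6, and with neither N1 nor C9 charged. Which bond is new? C6-O4 forms, and it joins the methylene carbon to the oxygen of the acetyl group. It is the one new bond between atoms that were unbonded on the left. And which bonds are gone? Two double bonds of the left side are gone, and both pairs of atoms stay bonded. C7-O4 drops to a single bond, and O4 now stands in the ring between C7 and C6. N1-C6 drops to a single bond as well. Where is the double bond on the right? C9-C7 rises to a double bond, inside the ring. In this class one molecule becomes another; both reaction energies are differences between the reactant and the product, each at its lowest located minimum, product side less reactant side; the geometries, the harmonic frequencies and the energies all come from one level, B3LYP-D3(BJ)/def2-SVP in the gas phase; for the free energies every species is an ideal gas at 1 atm and 298.15 K; the entropy term is minus the temperature times the change of entropy, product side less reactant side, a plus sign for entropy lost. A correction of +1.5 kcal/mol leads from this step's reaction energy of -11.3 kcal/mol in electronic energy to -9.8 kcal/mol in free energy. +0.2 kcal/mol is the entropy term by itself: with the count of molecules unchanged, translation carries over and rotation nearly so; the remaining +1.3 kcal/mol of the correction comes from zero-point energy and thermal enthalpy. Over all 17,607 computed steps in which one molecule becomes another, whatever their class, none larger than 26 non-hydrogen atoms, the median of the corrections is +0.1 kcal/mol and four in five fall between -1.6 kcal/mol and +3.1 kcal/mol; a step of an unknown class can go by the rule by the count of molecules: its electronic reaction energy alone, with a margin of 3.0 kcal/mol. Within the class, over 55 counted steps, the correction has its median at +1.3 kcal/mol; +0.8 kcal/mol to +1.8 kcal/mol holds four of five; the step told here stands inside that range. For a further step of the class: add 1.3 kcal/mol to its electronic reaction energy to obtain the one in free energy; margin 0.5 kcal/mol, that range's farthest reach from its median, which covers at least four in five of the counted steps; it is the correction's spread that the margin measures: how accurate the reaction energy is at this level is another matter. On this step the rule by the count of molecules adds nothing: -11.3 kcal/mol against -9.8 kcal/mol computed, 1.5 kcal/mol apart, inside the count's margin of 3.0 kcal/mol. With the class known, -11.3 kcal/mol plus 1.3 kcal/mol comes to -10.0 kcal/mol, which leaves 0.2 kcal/mol to the computed -9.8 kcal/mol, inside the class's margin of 0.5 kcal/mol; the nearer estimate is the class's.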